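I start from the drawing: `C[C:1](C)=[S+:9][O-:7].FC[C:3]#[CH:5]>>C[C:1]1(C)[S:9][O:7][C:3](CF)=[CH:5]1`. C1 carries two methyl groups and is double-bonded to S9. S9 carries O7, and the formal charges stand on these two atoms: plus on S9, minus on O7. On the other partner, C3 carries the fluoromethyl group and C5 carries a hydrogen. C3 and C5 are joined by a triple bond. I read the product next. C1-C5 forms, and O7-C3 forms. That closes a five-membered ring of C1, S9, O7, C3 and C5. C1-S9 drops to a single bond, and C3 and C5 are joined by a double bond in the ring.

The step drawn here, read from left to right, is a 1,3-dipolar cycloaddition of a sulfine (a thiocarbonyl oxide) to an alkyne.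

Two questions now. How high is the barrier of this step? And how many numbers can that one saddle point carry?

I need a convention before I quote anything: unless the sentence names something else, read every energy as electronic energy at ωB97M-V/def2-TZVP on geometries from B3LYP-D3(BJ)/def2-SVP in the gas phase and every barrier as measured from the separated molecules. On that footing, the calculation finds a 20.7 kcal/mol barrier at ωB97M-V/def2-TZVP//B3LYP-D3(BJ)/def2-SVP in the gas phase, in electronic energy, above the separated molecules.

I keep the saddle point and change the kind of energy, one move at a time. With the zero-point term in, I write down a 21.7 kcal/mol barrier at ωB97M-V/def2-TZVP//B3LYP-D3(BJ)/def2-SVP in the gas phase, in electronic energy with zero-point energy, above the separated molecules. Enthalpy comes next, and I have a 21.0 kcal/mol barrier at ωB97M-V/def2-TZVP//B3LYP-D3(BJ)/def2-SVP in the gas phase, in enthalpy, above the separated molecules. I check the shift. Going from electronic energy to enthalpy at B3LYP-D3(BJ)/def2-SVP in the gas phase moves the barrier, counted from the separated molecules, by 0.3 kcal/mol: the two values count as about the same.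

Now free energy. Here the step carries a 34.5 kcal/mol barrier at ωB97M-V/def2-TZVP//B3LYP-D3(BJ)/def2-SVP in the gas phase, in free energy (harmonic, 1 atm), above the separated molecules. Going from electronic energy to free energy (harmonic, 1 atm) at B3LYP-D3(BJ)/def2-SVP in the gas phase raises the barrier, counted from the separated molecules, by 13.8 kcal/mol.

I change the treatment of the low modes and note a 34.8 kcal/mol barrier at ωB97M-V/def2-TZVP//B3LYP-D3(BJ)/def2-SVP in the gas phase, in free energy (low modes after Grimme, 1 atm), above the separated molecules. Going from electronic energy to free energy (low modes after Grimme, 1 atm) at B3LYP-D3(BJ)/def2-SVP in the gas phase raises the barrier, counted from the separated molecules, by 14.1 kcal/mol.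

One choice remains. The standard state of a free energy for dissolved species is the reference concentration at which every species is counted.

On the molar reference, the calculation yields a 32.6 kcal/mol barrier at ωB97M-V/def2-TZVP//B3LYP-D3(BJ)/def2-SVP in the gas phase, in free energy (harmonic, 1 M), above the separated molecules. Going from electronic energy to free energy (harmonic, 1 M) at B3LYP-D3(BJ)/def2-SVP in the gas phase raises the barrier, counted from the separated molecules, by 11.9 kcal/mol.

With the low modes treated after Grimme on that same reference, I reach a 32.9 kcal/mol barrier at ωB97M-V/def2-TZVP//B3LYP-D3(BJ)/def2-SVP in the gas phase, in free energy (low modes after Grimme, 1 M), above the separated molecules. Going from electronic energy to free energy (low modes after Grimme, 1 M) at B3LYP-D3(BJ)/def2-SVP in the gas phase raises the barrier, counted from the separated molecules, by 12.2 kcal/mol.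

Next I hold the geometries still and change only the level. Side by side, the barrier in electronic energy above the separated molecules in the gas phase, always with the saddle point and the minima on both sides as optimised at B3LYP-D3(BJ)/def2-SVP, comes to 10.9 kcal/mol at B3LYP-D3(BJ)/def2-SVP, 13.2 kcal/mol at M06-2X/6-31G(d), 17.9 kcal/mol at ωB97X-D/6-311+G(d,p), 15.8 kcal/mol at ωB97X-D/def2-SVP and 20.7 kcal/mol at ωB97M-V/def2-TZVP.

I take the shifts one at a time against the level that made the geometries. To begin, set against B3LYP-D3(BJ)/def2-SVP, M06-2X/6-31G(d)//B3LYP-D3(BJ)/def2-SVP raises the barrier, counted from the separated molecules, by 2.3 kcal/mol; both barriers are in electronic energy in the gas phase. Then, set against B3LYP-D3(BJ)/def2-SVP, ωB97X-D/def2-SVP//B3LYP-D3(BJ)/def2-SVP raises the barrier, counted from the separated molecules, by 4.9 kcal/mol; both barriers are in electronic energy in the gas phase. And finally, set against B3LYP-D3(BJ)/def2-SVP, ωB97X-D/6-311+G(d,p)//B3LYP-D3(BJ)/def2-SVP raises the barrier, counted from the separated molecules, by 7.0 kcal/mol; both barriers are in electronic energy in the gas phase.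

Where does the step lead? It ends at the five-membered ring.

The path has a reaction energy of -54.2 kcal/mol at B3LYP-D3(BJ)/def2-SVP in the gas phase, in electronic energy, between the minima at the two ends of the path.

The path has a reaction energy of -45.1 kcal/mol at ωB97M-V/def2-TZVP//B3LYP-D3(BJ)/def2-SVP in the gas phase, in electronic energy, between the minima at the two ends of the path.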